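`C[N+:7](C)(C)[N-:1][C:6](=[O:2])[CH2:9]c1ccccc1F`

Three methyl groups and a formal positive charge sit on N7 of the reactant, and N7 is bonded to N1, which bears a formal negative charge. The reactant is neutral overall, its two formal charges lying on adjacent nitrogen atoms. N1 is also bonded to the acyl carbon C6, which carries the carbonyl oxygen O2 and the methylene carbon C9. C9 in turn bears a benzene ring with a fluorine atom on the ring carbon ortho to the methylene group. Reactant and products are drawn as `C[N+:7](C)(C)[N-:1][C:6](=[O:2])[CH2:9]c1ccccc1F>>C[N:7](C)C.Fc1ccccc1[CH2:9][N:1]=[C:6]=[O:2]`. As drawn, from left to right, this step is a Curtius-type rearrangement of an N-acyl aminimide, the carbon group passing from the acyl carbon to nitrogen as the tertiary amine leaves. Two bonds break in this step, C9-C6 and N1-N7, and one forms, C9-N1. C9 and N1 are both attached to C6 in the reactant, so the new bond joins two neighbours of the acyl carbon. Loss of N1-N7 releases N7 as the neutral tertiary amine `C[N:7](C)C`, trimethylamine. The second product is the isocyanate `[O:2]=[C:6]=[N:1][CH2:9]c1ccccc1F`. In it N1 bears C9 where it bore N7 and is formally neutral. C6-N1 rises to a double bond, and C6 now bears two double bonds, to N1 and to O2. Geometries from B3LYP-D3(BJ)/def2-SVP; on them electronic energies in the gas phase, barriers from the reactant at its lowest located minimum. This step's barrier is 31.2 kcal/mol at B3LYP-D3(BJ)/def2-SVP and 28.4 kcal/mol at B3LYP-D3(BJ)/def2-TZVP: it moves by -2.8 kcal/mol. In its class 33 steps are computed alike, median move -2.8 kcal/mol; eight of ten of those steps lie between -3.2 kcal/mol and -2.4 kcal/mol: this step lies inside that span. The B3LYP-D3(BJ)/def2-TZVP barrier of a next step computed alike is estimated from its B3LYP-D3(BJ)/def2-SVP barrier by adding the class's median, and 0.4 kcal/mol is the allowance: it held in eight of ten or more of these steps. Before anything is added, this step's two barriers stand 2.8 kcal/mol apart; counting the median in, the sum is 28.4 kcal/mol, the distance 0.0 kcal/mol: within the allowance. This step belongs to the 33 steps counted.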